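A forecaster in this case saw the drawn structures of one step, the bonds that change in it and what was asked. No computed energy, distance or bond order reached it. The reaction as drawn is `CN(n1cc(cc1)/[CH:3]=[N:10]/c1ccc(F)cc1)c1ccncc1.[C@@H]1([N:9](CCC1)/[CH:8]=[CH:1]\C)[C:2]([OH:11])=O>>c1c(ccnc1)N(n1cc([C@@H:3]([C@H:1](/[CH:8]=[N+:9]2/[C@H]([C:2]([O-:11])=O)CCC2)C)[NH:10]c2ccc(F)cc2)cc1)C`. What happens here is an addition of a proline enamine to an imine. The structures can be read directly. In the enamine, C1 carries the methyl group and is double-bonded to C8, which carries the ring nitrogen N9. In the imine, C3 is double-bonded to N10, C3 stands on the pyrrole ring, and N10 carries the fluorophenyl group. H11 is bonded to O11 of the carboxylic acid group. Two bonds form, C3-C1 and N10-H11, and H11-O11 breaks. As drawn, C8-C1 becomes a single bond, N9-C8 becomes a double bond, and C3-N10 turns into a single bond.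

The forecaster reasoned that the enamine would be a strong nucleophile. It reasoned that the imine would be a weak electrophile because its carbon was conjugated with an electron-rich pyrrole ring. The forecaster judged that the fluoroaryl group on nitrogen would offer only modest activation. The forecaster argued that nothing in the gas phase would stabilise the developing charge separation. Against this, the forecaster reasoned that the proton transfer would keep the charges close together and neutralise the negative charge developing at N10. The forecaster inferred a value for the barrier from these opposing points.

The forecaster assumed that the donor-substituted imine would make the transition state somewhat later than an activated imine would. It concluded that the forming C3-C1 bond should be fairly short. The forecaster argued that N10 would be much more basic than O11, and that its basicity would grow as C3 rehybridised. It expected H11-O11 to be clearly stretched, with the proton near the midpoint and leaning towards N10.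

The energies and geometries were obtained with OrbMol v2, which is a neural network potential. Throughout this discussion, the scale is gas-phase electronic energy, from the partners' complex. This step carries a 2.1 kcal/mol reaction energy, between the path's two minima. For the saddle point the computation returns a barrier of 17.1 kcal/mol. The blind guess of 14.0 kcal/mol for the barrier came out 3.1 kcal/mol too low. Just one starting arrangement and conformer of the partners was followed.

The geometry of the saddle point is the next matter, and GFN2-xTB gave the Wiberg bond orders. The product has C3-C1 measuring 1.58 Å in the path's last minimum, and the optimised saddle point shows C3-C1 of length 2.23 Å at the transition state. The forecast of 2.10 Å for C3-C1 was 0.13 Å too short. The carbon-carbon contact itself shows a C3-C1 bond order of 0.31. Within the enamine unit the saddle point has a C8-C1 bond order of 1.41 and an N9-C8 bond order of 1.40. The imine and carboxyl units show a C3-N10 bond order of 1.33 and an O11-C2 bond order of 1.44.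

The proton is the remaining matter. Its two bonds at the transition state show an N10-H11 bond order of 0.83 and an H11-O11 bond order of 0.06. On the nitrogen side, the product has N10-H11 measuring 1.02 Å in the path's last minimum, and the saddle point has N10-H11 at 1.04 Å in the transition structure. On the oxygen side, the reactants have an H11-O11 separation of 0.98 Å at the path's reactant end, and the saddle point has H11-O11 at 1.73 Å at the saddle point. The forecast of 1.25 Å for H11-O11 turned out 0.48 Å too short. The potential was fitted to ωB97M-V in def2-TZVPD. To agree with DFT on similar steps, the energy of the saddle point was lowered by three tenths of a kcal/mol. The electronic energies hold no zero-point energy, and a hydrogen moves in this step.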